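`CC[S:9][O:3][CH2:4][C:1]#[C:8]C`

The ring in which the bonds change has five atoms, S9, O3, C4, C1 and C8, and the reaction is drawn as `CC[S:9][O:3][CH2:4][C:1]#[C:8]C>>CC[S@:9]([C:8](C)=[C:1]=[CH2:4])=[O:3]`. The reactant is an open chain. S9 carries an ethyl group and a single bond to O3, and O3 is bonded to the methylene carbon C4. C4 is attached to C1, one end of the carbon-carbon triple bond C8-C1. The other end, C8, carries a methyl group, and C1 bears no group of its own. In the reaction, S9 binds the alkyne carbon C8 in the new bond C8-S9, and C4-O3 breaks. C1-C4 rises to a double bond, O3-S9 rises to a double bond, and C8-C1 is reduced from a triple to a double bond. In the product, S9 now bears O3 as a terminal oxygen and C8 as a new carbon neighbour, and C4 is the methylene end of two adjacent double bonds.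

We have computed 35 reactions of this reaction's class ourselves and counted them into a card (the numbers of one class's reactions, counted together); as drawn, each of them is a [2,3]-sigmatropic rearrangement of a propargylic sulfenate to an allenyl sulfoxide; these reactions all start from a propargylic methanesulfenate with a group on the alkyne's end carbon or the carbon that bears oxygen, or a propargylic sulfenate with a group on the alkyne's end carbon and a CH2 group on sulfur. The setting: electronic energy, ωB97M-V/def2-TZVP//B3LYP-D3(BJ)/def2-SVP, the gas phase; a barrier is measured from the minimum at the reactant end of the path. The barriers on the card centre on a median of 22.0 kcal/mol and, for eight of ten, stay between 15.6 kcal/mol and 23.9 kcal/mol. Tried on its own members, each left out in turn, the median of the others misses the calculated barrier by 1.9 kcal/mol on the mean; 74% of these estimates lie within two kcal/mol. Made without this reaction, the estimate is 22.0 kcal/mol. Computed, this reaction's barrier comes to 24.1 kcal/mol. Of the card's barriers eight in ten fill a range, and this one lies over its upper end. The estimate is 2.1 kcal/mol too low; this miss is about as large as the card's mean error, 1.9 kcal/mol. At the saddle point, for C8-S9 the card's middle eight tenths run from 2.08 Å to 2.57 Å, the card's estimate is 2.31 Å, the calculated length 2.31 Å; for C4-O3 the card's middle eight tenths run from 1.77 Å to 1.97 Å, the card's estimate is 1.92 Å, the calculated length 1.97 Å.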